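Here is the step, drawn whole: `[Pd:5]<-1([Br:3])(<-[CH2:6]=[CH:4]1C#N)([c:2]1c(C(N(C(C)(C)C)NC(=O)c2cc(C)ccc2)=O)cccc1)<-[P:1](C)(c1ccccc1)C>>[Pd:5]1<-2([Br:3])(<-[cH]3cccc(C(N(NC(c4cccc(C)c4)=O)C(C)(C)C)=O)[c:2]23[CH2:6][C@H:4]1C#N)<-[P:1](c1ccccc1)(C)C`

Start at the methyl group on the far benzene ring. That ring carries a carbonyl, which leads to a nitrogen with one hydrogen, and that nitrogen is bonded to a second nitrogen bearing a tert-butyl group. Another carbonyl links this second nitrogen to the aryl ring, on the carbon next to C2, and C2 is bonded to Pd5. The aryl ring carries nothing else. The drawing shows an insertion of an alkene into a bond between palladium and an aryl carbon. The alkene on the metal is made of C4 and C6, with a nitrile on C4 and two hydrogens on C6. The ligands of Pd5 at the start include dimethylphenylphosphine and bromide. As drawn, C2-C6 forms, Pd5-C6 breaks and Pd5-C2 loosens. Behind both geometries and energies stands OrbMol v2, a neural network potential.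

In the end drawing, C4 keeps its nitrile and is bonded to Pd5, C6 is a methylene between C4 and C2, and C4 is a stereocentre. The drawing still leaves some things open. Which groups stand opposite each other on Pd5? On Pd5, C2 lies opposite Br3 at the start and C4 opposite P1 at the end; forms with the ligands rearranged were not computed. Does the alkene have to turn before it reacts? The alkene starts in the plane of the other ligands, so no turn from an upright form is in the barrier. Where does the aryl ring go once it has moved? The ring that moved stays on Pd5 at the end, side-on through C2 and its neighbour.

Now follow the atoms in play through the step. At the outset C2-C6 is 2.78 Å, at the top 2.02 Å, at the finish 1.52 Å. Pd5-C2 passes from 2.02 Å at the outset to 2.09 Å at the top. At the outset Pd5-C6 is 2.40 Å, at the top 2.29 Å, at the finish 2.77 Å. Pd5-C4 is 2.11 Å at the top and 2.06 Å at the finish. At the outset C4-C6 is 1.35 Å, at the top 1.43 Å, at the finish 1.53 Å. The other ligands take part too. Pd5-P1 goes from 2.29 Å through 2.34 Å at the top to 2.40 Å. OrbMol v2 aims to copy ωB97M-V/def2-TZVPD, and a small network taught at this level on similar steps corrected its electronic energies. Pd5-Br3 passes from 2.55 Å through 2.49 Å at the top to 2.45 Å. The scale is gas-phase electronic energy, from the first minimum, if nothing else is said. The step costs a barrier of 8.1 kcal/mol in electronic energy. The barrier rests on a single initial conformer. The same climb carries an activation barrier of 8.2 kcal/mol in free energy (298 K, one atmosphere, low modes after Grimme). The correction enters the electronic energy only, and the thermal terms are the potential's own. The second minimum sits 16.9 kcal/mol below the first in electronic energy, and in free energy at 298 K the end lies at -16.2 kcal/mol against the start. The finish carries a return barrier of 25.0 kcal/mol in electronic energy.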